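`C[Si](C)(C)C/[C:7](=[CH:2]/[C:4](C)=[O:9])[CH3:5]`

Read off the drawing, C7 carries the trimethylsilylmethyl group and the methyl carbon C5, and it is double-bonded to C2. C2 is joined to C4, which bears another methyl group and the carbonyl oxygen O9. The reaction as drawn is `C[Si](C)(C)C/[C:7](=[CH:2]/[C:4](C)=[O:9])[CH3:5]>>C[Si](C)(C)C[C:7](/[CH:2]=[C:4](/C)[OH:9])=[CH2:5]`. As drawn, from left to right, this step is a [1,5] sigmatropic shift of hydrogen from a methyl group, cis to the carbonyl group, to the oxygen of an enone or enal, giving a dienol. The H5-C5 bond breaks and the H5-O9 bond forms. In the drawn product, C5-C7 and C2-C4 each rise to a double bond, while C7-C2 and C4-O9 each drop to a single bond.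

The forecaster reasoned that a carbon-hydrogen bond on a methyl group must be given up, and mistook it for a strong, unactivated one, though it is allylic and therefore activated. H5 would also have to travel a long arc between two atoms that share no bond. The conjugated enone was thought to help somewhat by keeping the chain planar and pre-organized. Little conformational cost should arise with C5 already cis to C4. The forecaster judged the effect of the remote trimethylsilylmethyl group to be modest. The forecaster concluded that this shift should be slow. The forecaster reasoned that exchanging a carbon-oxygen double bond and a carbon-hydrogen bond for a carbon-carbon double bond and an oxygen-hydrogen bond should cost energy. The extended conjugation of the dienol and the allylic position of the silyl group should recover part of that cost. The forecaster concluded that the step should remain uphill overall.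

The height of the saddle point depends on what is counted. Unless something else is named, barriers are counted from the reactant at its lowest located minimum and given in electronic energy, in the gas phase, at ωB97M-V/def2-TZVP//B3LYP-D3(BJ)/def2-SVP. The calculation gives a barrier that comes to 29.0 kcal/mol above the reactant at its lowest located minimum, in electronic energy at ωB97M-V/def2-TZVP//B3LYP-D3(BJ)/def2-SVP in the gas phase. The blind forecast of 37.0 kcal/mol for the barrier in electronic energy above the reactant at its lowest located minimum at ωB97M-V/def2-TZVP//B3LYP-D3(BJ)/def2-SVP in the gas phase turned out 8.0 kcal/mol too high.

The same saddle point can be quoted in other kinds of energy, starting from this bare electronic value. The first stop on that ladder is a barrier that comes to 26.3 kcal/mol above the reactant at its lowest located minimum, in electronic energy with zero-point energy at ωB97M-V/def2-TZVP//B3LYP-D3(BJ)/def2-SVP in the gas phase. Next stands a barrier that comes to 25.7 kcal/mol above the reactant at its lowest located minimum, in enthalpy at ωB97M-V/def2-TZVP//B3LYP-D3(BJ)/def2-SVP in the gas phase. Free energy then enters as a barrier that comes to 27.0 kcal/mol above the reactant at its lowest located minimum, in free energy (harmonic, 1 atm) at ωB97M-V/def2-TZVP//B3LYP-D3(BJ)/def2-SVP in the gas phase. A different treatment of the low modes yields a barrier that comes to 27.0 kcal/mol above the reactant at its lowest located minimum, in free energy (low modes after Grimme, 1 atm) at ωB97M-V/def2-TZVP//B3LYP-D3(BJ)/def2-SVP in the gas phase. The standard state of a free energy for a dissolved species is a fixed reference concentration of that species, the state to which its free energy is referred. A change of standard state yields a barrier that comes to 27.0 kcal/mol above the reactant at its lowest located minimum, in free energy (harmonic, 1 M) at ωB97M-V/def2-TZVP//B3LYP-D3(BJ)/def2-SVP in the gas phase. With both changes in place, the step shows a barrier that comes to 27.0 kcal/mol above the reactant at its lowest located minimum, in free energy (low modes after Grimme, 1 M) at ωB97M-V/def2-TZVP//B3LYP-D3(BJ)/def2-SVP in the gas phase.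

The count also needs a starting point. This step begins from one molecule, and the end of the path itself offers a zero of its own. From that zero the calculation reports a barrier that comes to 29.0 kcal/mol above the minimum at the reactant end of the path, in electronic energy at ωB97M-V/def2-TZVP//B3LYP-D3(BJ)/def2-SVP in the gas phase.

The last question is where the step leads. The step has a 10.6 kcal/mol reaction energy between the minima at the two ends of the path, in electronic energy at ωB97M-V/def2-TZVP//B3LYP-D3(BJ)/def2-SVP in the gas phase. The path also shows an 11.2 kcal/mol reaction energy between the minima at the two ends of the path, in electronic energy at B3LYP-D3(BJ)/def2-SVP in the gas phase. The calculation adds a 10.6 kcal/mol reaction energy between the reactant and the product, each at its lowest located minimum, in electronic energy at ωB97M-V/def2-TZVP//B3LYP-D3(BJ)/def2-SVP in the gas phase. The blind forecast of 9.0 kcal/mol for the reaction energy in electronic energy between the reactant and the product, each at its lowest located minimum at ωB97M-V/def2-TZVP//B3LYP-D3(BJ)/def2-SVP in the gas phase turned out 1.6 kcal/mol too low, which counts as a hit.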